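Look first at what sits on the reacting atoms in `Clc1ccc([C:5]#[CH:3])cc1.C[S:2][OH:7]>>C[S@:2](/[CH:3]=[CH:5]/c1ccc(Cl)cc1)=[O:7]`. In the alkyne `[CH:3]#[C:5]c1ccc(Cl)cc1`, C5 carries a benzene ring with a chlorine atom para to it, and C3, at the other end of the triple bond, carries one hydrogen. In the sulfenic acid `C[S:2][OH:7]`, S2 carries a methyl group and O7, and O7 carries H7. The step drawn here, read from left to right, is a syn addition of a sulfenic acid to an alkyne over five centres, giving the vinyl sulfoxide. Now, which atom takes H7? You can read that off the labels: C5 does, so C5-H7 forms and O7-H7 breaks. And where does the sulfur attach? At the other alkyne carbon, where C3-S2 forms. What, then, is new in the product `C[S@@:2](=[O:7])/[CH:3]=[CH:5]/c1ccc(Cl)cc1`? C5-C3 is drawn there as a double bond, with the ring and S2 on opposite sides of it. C5 now bears the former H7 beside the ring, C3 bears S2 beside its hydrogen, and S2 bears the methyl group, C3 and O7, with O7 drawn doubly bonded to it.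

Counted from the separated molecules: electronic energies, gas phase, geometries from B3LYP-D3(BJ)/def2-SVP throughout. From B3LYP/def2-SVP to B3LYP-D3(BJ)/def2-SVP this step's barrier goes from 14.7 kcal/mol to 9.2 kcal/mol: by -5.5 kcal/mol. In its class the 338 steps computed alike have a median move of -6.4 kcal/mol; eight of ten of those steps lie between -9.1 kcal/mol and -5.1 kcal/mol: this step lies inside that span. The class's median added to the barrier at B3LYP/def2-SVP estimates the barrier at B3LYP-D3(BJ)/def2-SVP for a next step computed alike, 2.7 kcal/mol being the allowance: among the steps counted the allowance covered eight of ten or more. If nothing is added, this step's barrier at B3LYP/def2-SVP is 5.5 kcal/mol off the one at B3LYP-D3(BJ)/def2-SVP; the sum with the median, 8.3 kcal/mol, is 0.9 kcal/mol off, within the allowance. This step is one of the 338 steps counted.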